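Student: In `[H]/N=C(/NC=C)ON`, how does the aminooxy group get from the amidine carbon onto the vinyl group, and what does that move cost?

Start with what the drawing shows. With labels the molecule is `[H]/N=[C:9](\[O:7]N)[NH:8][CH:6]=C`. C9 is the central carbon, and it carries three heteroatoms: an imine nitrogen by a double bond, the oxygen O7, and the nitrogen N8. O7 bears an amino group on its other side. N8 has one hydrogen and is bonded to C6, the inner carbon of a vinyl group. The products are `N=[C:9]=[NH:8]` and `C=[CH:6][O:7]N`. Comparing the two sides tells which bonds are involved. C6-O7 forms. N8-C6 breaks, and C9-O7 breaks as well. The reacting atoms C9, O7, C6 and N8 form a ring of four atoms at the transition state.

What would one say from the structures alone? A forecaster who saw no numbers reasoned that a four-centre exchange of this kind has poor overlap. It reasoned that the molecule would give up the conjugation of the vinyl group with N8 and of the lone pairs with C9. In the forecaster's view nothing in the molecule would assist, so it expected a high barrier. The forecaster thought that the two nitrogens on C9 could support positive character there, so that C9-O7 should loosen before C6-O7 forms. It expected the products to lie close in energy to the reactant, and it therefore expected a transition state in the middle of the path. The forecaster argued that the cleavage of N8-C6 and the relaxation of the cumulene might trail the oxygen transfer, so that the path would run in two stages.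

Now walk along the path. Two conventions come beforehand: the level is B3LYP-D3(BJ)/def2-SVP in the gas phase and the energies are given in electronic energy, unless something else is named; a barrier is counted from the minimum at the reactant end of the path, and bond orders are Wiberg bond orders in the IAO basis.

Look at the four-membered array on the reactant side of the stretch, and ask where O7 stands relative to C6 and what the two old bonds are doing. In the calculation, at 26% of the stretch of the path in which the bonds change the electronic energy at B3LYP-D3(BJ)/def2-SVP in the gas phase is 43.2 kcal/mol above the minimum at the reactant end of the path, with C6-O7 at 2.02 Å (bond order 0.09), N8-C6 at 1.48 Å (0.98), C9-O7 at 1.41 Å (0.92).

Next, go to the top of the profile and look at the same three bonds again. There, at 60% of that stretch the energy is 83.7 kcal/mol, with C6-O7 at 1.62 Å (bond order 0.63), N8-C6 at 1.83 Å (0.51), C9-O7 at 1.68 Å (0.52). For the two bonds at C6, C6-O7 and N8-C6 are about equally far along at the transition state.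

How high is the top, then? The path has an 83.7 kcal/mol barrier in electronic energy above the minimum at the reactant end of the path at B3LYP-D3(BJ)/def2-SVP in the gas phase. A single-point energy on the same geometries yields an 84.0 kcal/mol barrier in electronic energy above the minimum at the reactant end of the path at ωB97M-V/def2-TZVP//B3LYP-D3(BJ)/def2-SVP in the gas phase. On the height, the blind forecast of 48.0 kcal/mol for the barrier in electronic energy above the minimum at the reactant end of the path at B3LYP-D3(BJ)/def2-SVP in the gas phase lies 35.7 kcal/mol under the calculated value.

Where along the way does each bond reach its midpoint? The computed path says that C6-O7 is half changed at 55% of the stretch of the path in which the bonds change, and that N8-C6 is half changed at 57% of that stretch. For the third bond, C9-O7 is half changed at 61% of that stretch. Concerning the sequence, the blind forecast that C9-O7 would change before C6-O7 along the path has the numbers leaning against it: they put C6-O7 ahead, though not by enough on every measure for a firm call.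

The forecast that the transition state would be central holds: judged by how far the bond changes have come, the transition state is central.

As for the course of the whole path, the forecast that the path would run in two stages does not hold: along the path the bonds change in one stage.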